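Which bonds have to be made and broken in `C[C:8](=[CH2:9])[CH2:3][S@@:6](C)=[N:5]C(=O)C(F)(F)F>>C[C:8]([CH2:9][N:5](C(=O)C(F)(F)F)[S:6]C)=[CH2:3]`?

The step drawn here, read from left to right, is a [2,3] rearrangement of an allyl sulfilimine to an N-allyl sulfenamide.

C9-N5 forms and C3-S6 breaks. In the same step, C9-C8 drops to a single bond and C8-C3 rises to a double bond.

What sits at these atoms in the reactant? Sulfur S6 carries a methyl group, the methylene carbon C3 and a double bond to N5. Nitrogen N5 bears a trifluoroacetyl group. C3 is joined to C8, which carries a methyl group and is double-bonded to the methylene end C9.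

What is new in the product? N5 now bears C9, S6 and the trifluoroacetyl group. S6 now holds two single bonds, to N5 and to its methyl group. C3 is now the methylene end of the double bond at C8, and C9 is a methylene carbon between C8 and N5.

Counted from the reactant at its lowest located minimum: electronic energies, gas phase, geometries from B3LYP-D3(BJ)/def2-SVP throughout.

This step's barrier reads 13.7 kcal/mol at B3LYP-D3(BJ)/def2-SVP and 25.4 kcal/mol at ωB97M-V/def2-TZVP, a move by +11.7 kcal/mol.

In its class the 70 steps computed alike have a median move of +10.6 kcal/mol; the middle eight tenths reach from +9.0 kcal/mol to +12.0 kcal/mol: this step lies inside that span.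

For a next step computed alike expect the barrier at ωB97M-V/def2-TZVP within 1.6 kcal/mol of its barrier at B3LYP-D3(BJ)/def2-SVP plus the class's median: eight of ten or more of the counted steps lay inside.

By themselves this step's two barriers differ by 11.7 kcal/mol; the sum comes to 24.3 kcal/mol with the median, 1.1 kcal/mol away: within the allowance.

This step belongs to the 70 steps counted.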